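`C(#Cc1ccc([CH:5]=[O:4])s1)c1ccccc1.[RuH:1]<-1<-2<-3<-4<-56(<-[NH2:3]CC[N]6S(=O)(c6ccc(cc6)C)=O)<-[cH]6[c]1([cH]5[cH]4[c]2(C(C)C)[cH]36)C`

Start with what stays put: the thiophene ring with its phenylethynyl arm comes through this step untouched, and the chelate ring on Ru1 stays closed. Here is the step, a thiophene aldehyde meeting a ruthenium hydride complex: `C(#Cc1ccc([CH:5]=[O:4])s1)c1ccccc1.[RuH:1]<-1<-2<-3<-4<-56(<-[NH2:3]CC[N]6S(=O)(c6ccc(cc6)C)=O)<-[cH]6[c]1([cH]5[cH]4[c]2(C(C)C)[cH]36)C>>C(#Cc1ccc([CH2:5][OH:4])s1)c1ccccc1.[Ru:1]<-1<-2<-3<-4<-56(<-[c]7(C(C)C)[cH]1[cH]5[c]4(C)[cH]2[cH]37)[N](S(=O)(c1ccc(cc1)C)=O)CC[NH:3]6`

What happens here is a transfer of two hydrogens, one from ruthenium and one from nitrogen, to a carbonyl group. By the drawing, C5-H1 and O4-H3 form while Ru1-H1 and N3-H3 break. Behind both geometries and energies stands OrbMol v2, which is a neural network potential. Now, what sits on the metal? The ligands on Ru1 at the start include cymene and a tosylated ethylenediamine. H1 sits directly on Ru1, and H3 sits on the amine nitrogen N3, which is also bonded to Ru1. The two molecules make up one complex at the start and at the end.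

The forecaster saw the drawing, the kind of step, the method and a note on the starting form, but no number. The forecaster reasoned that the sulfonamide nitrogen and the cymene ring both pushed electron density onto ruthenium, which made H1 strongly hydridic. It judged H3 acidic enough to hydrogen-bond to O4 already in the starting form, which kept the cost of bringing the partners together out of the barrier. It reasoned that the aldehyde carbon was open and more electrophilic than a ketone carbon, with the thiophene tempering that pull and the alkynyl arm offering a mild counterbalance. It expected an attractive contact between the electron-poor hydrogens of the cymene ring and the electron cloud of the thiophene to steady the saddle point. It expected a concerted but asynchronous step, hydride ahead of proton, with the tight hydrogen bond around H3 offsetting the charge separation, and it therefore judged the barrier small. It reasoned that the reactive aldehyde and a favourable driving force implied an early saddle point, with the new carbon to hydride bond still long and the metal to hydride bond only a little stretched.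

Energies first. OrbMol v2 was fitted to ωB97M-V/def2-TZVPD, and a small network trained at that level on similar steps corrected its electronic energies. The electronic energies hold no zero-point energy, while a hydrogen moves in this step. Gas-phase electronic energy is meant, measured from the starting minimum. The computation shows a saddle point 12.8 kcal/mol above the start. The barrier counts from a single conformer and arrangement of the partners, and a lower one is not ruled out. The aromatic ring on C5 faces the ring ligand of Ru1, and the opposite arrangement was not computed. The end lies at 0.3 kcal/mol against the start, which counts as level. The guess for the barrier, 6.0 kcal/mol, proved 6.8 kcal/mol too low.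

Now the geometry. At the saddle point the hydride lies nearer to carbon than to the metal but still bridges both, and the proton is on the move. At the top of the barrier C5-H1 reads 1.19 Å, and Ru1-H1 is 1.96 Å at the top of the barrier. O4-H3 is 1.31 Å at the top of the barrier, while at the top of the barrier N3-H3 is 1.19 Å. O4-C5 reads 1.34 Å at the top of the barrier, and Ru1-N3 is 2.09 Å at the top of the barrier. At the top of the barrier the angle Ru1-H1-C5 comes to 148°, and the angle N3-H3-O4 is 168° at the top of the barrier. The guess for C5-H1 in the transition structure, 1.65 Å, was 0.46 Å too long. On Ru1-H1 in the transition state the forecaster gave 1.70 Å, which is 0.26 Å too short.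

Fine print to finish. The path runs through to the alcohol, and it is less sure that no ion pair, with the hydride alone moved, lies on the way behind a saddle point of its own. Bond lengths at the start and the end are left out, as too few were checked. Just this one step of the cycle was calculated.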